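The bonds at stake in `CCOC(=O)c1ccc[c:4]([O:5][C:1](C)=[S:8])c1>>CCOC(=O)c1ccc[c:4]([S:8][C:1](C)=[O:5])c1` are C4-S8, which forms, and C4-O5, which breaks. As drawn, from left to right, this step is a 1,3 shift of an aryl group from oxygen to sulfur in O-aryl thiono compounds. The ring carbon C4 carries O5 on the left and S8 on the right, and the ester group stays on the ring throughout. C1 keeps its methyl group and stays joined to both O5 and S8 as drawn. In the same step O5-C1 rises to a double bond and C1-S8 drops to a single bond.

The drawing leaves several matters open. How high is the saddle point between these two structures? When that height is quoted as a barrier, which kind of energy stands behind the number? How far does the number move from one kind of energy to the next? And where does the step end, relative to where it began?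

The setting, unless another is named: electronic energy, ωB97M-V/def2-TZVP//B3LYP-D3(BJ)/def2-SVP, the gas phase, with a barrier measured from the reactant at its lowest located minimum. Taken that way, the step faces a barrier that comes to 43.7 kcal/mol in electronic energy above the reactant at its lowest located minimum at ωB97M-V/def2-TZVP//B3LYP-D3(BJ)/def2-SVP in the gas phase. The bare electronic energy is the starting point of a ladder of kinds of energy, and its opening rung brings in the vibrational zero point. With that term included, the step has a barrier that comes to 42.0 kcal/mol in electronic energy with zero-point energy above the reactant at its lowest located minimum at ωB97M-V/def2-TZVP//B3LYP-D3(BJ)/def2-SVP in the gas phase. Seen as a shift, at B3LYP-D3(BJ)/def2-SVP in the gas phase, electronic energy with zero-point energy in place of electronic energy lowers the barrier, counted from the reactant at its lowest located minimum, by 1.7 kcal/mol. Thermal terms come next, and the step shows a barrier that comes to 42.0 kcal/mol in enthalpy above the reactant at its lowest located minimum at ωB97M-V/def2-TZVP//B3LYP-D3(BJ)/def2-SVP in the gas phase. As a shift, at B3LYP-D3(BJ)/def2-SVP in the gas phase, enthalpy in place of electronic energy lowers the barrier, counted from the reactant at its lowest located minimum, by 1.7 kcal/mol. The free energy is the following rung, where the calculation yields a barrier that comes to 42.7 kcal/mol in free energy (harmonic, 1 atm) above the reactant at its lowest located minimum at ωB97M-V/def2-TZVP//B3LYP-D3(BJ)/def2-SVP in the gas phase. A different treatment of the vibrations produces a barrier that comes to 42.4 kcal/mol in free energy (low modes after Grimme, 1 atm) above the reactant at its lowest located minimum at ωB97M-V/def2-TZVP//B3LYP-D3(BJ)/def2-SVP in the gas phase.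

The standard state of a free energy for dissolved species is the reference concentration at which each species is taken to be present. Referred to that state, the harmonic treatment returns a barrier that comes to 42.7 kcal/mol in free energy (harmonic, 1 M) above the reactant at its lowest located minimum at ωB97M-V/def2-TZVP//B3LYP-D3(BJ)/def2-SVP in the gas phase. The same state with the other treatment of the vibrations yields a barrier that comes to 42.4 kcal/mol in free energy (low modes after Grimme, 1 M) above the reactant at its lowest located minimum at ωB97M-V/def2-TZVP//B3LYP-D3(BJ)/def2-SVP in the gas phase.

Where does the path lead? The step has a reaction energy of -11.0 kcal/mol in electronic energy between the minima at the two ends of the path at B3LYP-D3(BJ)/def2-SVP in the gas phase. It also has a reaction energy of -12.0 kcal/mol in electronic energy between the minima at the two ends of the path at ωB97M-V/def2-TZVP//B3LYP-D3(BJ)/def2-SVP in the gas phase.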